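The reaction is `CC(C)[C:5](C)=[C:6]=O.FC(F)[CH:2]=[O:3]>>CC(C)[C@:5]1(C)[C:6](=O)[O:3][C@H:2]1C(F)F`. On the ketene, C5 carries a methyl group and an isopropyl group and is joined by a double bond to C6. C6 bears no substituent beyond its terminal oxygen, and it holds two double bonds, one to C5 and one to that oxygen. On the aldehyde, C2 carries one hydrogen and a difluoromethyl group, whose two fluorines stand on the carbon next to C2. O3 is the carbonyl oxygen, and C2 is its sole neighbour. Each partner brings one double bond to the reaction: C5-C6 from the ketene and C2-O3 from the aldehyde. Going round the ring of the product gives C5, C6, O3, C2 and back to C5, a four-membered lactone ring. Two bonds form in the same step: C5-C2 forms between the two carbons, and C6-O3 forms between the ketene carbon C6 and the aldehyde oxygen. C5-C6 drops to a single bond, and C2-O3 drops to a single bond. No bond breaks, and every atom of both partners stays in the product. The terminal oxygen remains on C6 as the carbonyl oxygen of the lactone, and C6 becomes an ester carbon bonded to O3. C5 ends with four carbon neighbours: the methyl group, the isopropyl group, C6 and C2. C2 ends with a hydrogen, the difluoromethyl group, O3 and C5. Both are stereocentres in the product as drawn, and they stand side by side in the ring. No atom carries a formal charge in either reactant or in the product.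

No structure was relaxed in a solvent: each number there rests on single points at the gas-phase geometries and is set against the gas phase; energies are electronic, at B3LYP-D3(BJ)/def2-SVP, the barrier counted from the complex of the two partners; 0.5 kcal/mol or less counts as about the same. For this step the calculation gives a barrier of 25.9 kcal/mol in the gas phase. For acetonitrile, the conductor-like model lowers the barrier by 2.1 kcal/mol; SMD lowers it by 2.0 kcal/mol. For toluene, the conductor-like model lowers the barrier by 1.1 kcal/mol; SMD lowers it by 0.9 kcal/mol. Of the two solvents in the conductor-like model, acetonitrile gives the lower barrier, by 1.0 kcal/mol. Charges are IAO charges. The labelled atoms are, as drawn, C5 and C6 of the ketene and C2 and O3 of the aldehyde: at them C5-C2 forms, C6-O3 forms, C5-C6 drops to a single bond and C2-O3 drops to a single bond. Signs aside, the labelled atoms bear 0.12 e more charge at the transition state than at the reactant end of the path. Of every 100 steps computed alike whose labelled atoms bear over 0.10 e more charge, signs aside, at the transition state, acetonitrile in the conductor-like model lowers the barrier in 64, leaves it about the same in 20 and raises it in 16: this step is one of the 64 with the lower barrier; in SMD acetonitrile lowers this step's barrier.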